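How high is the barrier for this step? I start from the drawing. `[Pd+:1](<-[OH:4][B-:6](O)([c:2]1ccc(F)cc1)O)([c:3]1n(c2c(cccc2)c1/C=C1/C(=O)Nc2c1cccc2)CCCc1ccccc1)<-[P:5](C)(c1ccccc1)C>>[Pd:1]([c:3]1c(/C=C2\c3ccccc3NC2=O)c2ccccc2n1CCCc1ccccc1)(<-[P:5](C)(c1ccccc1)C)([c:2]1ccc(cc1)F)<-[OH:4][B:6](O)O` I want numbers for it. Behind both geometries and energies stands OrbMol v2 (a neural network potential). I read palladium first. Pd1 holds C3, a ring carbon of an indole. The indole nitrogen carries a chain ending in a phenyl ring. The ring carbon beside C3 holds an alkene, and that alkene leads to an oxindole. P5 belongs to dimethylphenylphosphine. O4 gives both electrons to Pd1. Then I read boron. B6 holds O4, further hydroxyl groups and C2. C2 belongs to a phenyl ring with fluorine on the carbon opposite C2. The drawing marks palladium with a plus and boron with a minus.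

What moves? The step is an aryl transfer from boron to palladium (a transmetalation). I look at the end of the arrow. The bond Pd1-C2 is completed, and C2-B6 is lost. The charges are gone there. Pd1 holds C2, C3, O4 and P5. O4 still gives both electrons to Pd1, and B6 keeps its hydroxyl groups.

The drawing leaves some things open. Where does C2 sit before it moves? How far does it travel? Does O4 stay on Pd1? What happens between O4 and B6? How do the atoms on Pd1 arrange at the top of the climb?

I take the aryl carbon first. At the start C2 is bound to B6 and already reaches the fourth site on Pd1. Pd1-C2 is 2.35 Å in the form it leaves, 2.16 Å in the transition structure and 2.04 Å in the form it reaches. C2-B6 runs from 1.65 Å in the form it leaves to 1.99 Å in the transition state. Now I turn to O4. In the form it leaves Pd1-O4 is 2.12 Å, at the saddle point 2.14 Å. At the saddle point B6-O4 comes to 1.48 Å; it is 1.56 Å in the form it leaves and 1.40 Å in the form it reaches. Then I look around the metal. At the transition state the four atoms on Pd1 pair off, C2 across from P5 and O4 across from C3. The angle C3-Pd1-C2 is 108° in the form it leaves, 92° in the transition state and 86° in the form it reaches. The angle P5-Pd1-C2 passes from 173° in the transition state to 176° in the form it reaches.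

I have the shape at all three points. I check where the energies come from. The potential was built to copy ωB97M-V/def2-TZVPD. I set the scale next. Barriers count from the starting form, in gas-phase electronic energy. I read the answer to my first question: the step faces an 11.3 kcal/mol barrier. The path was traced from one initial conformer. The second minimum sits 2.4 kcal/mol below the first. I also note 13.7 kcal/mol for the reverse step. I keep one limit in mind. This is one step of the cycle, from a complex taken as already formed.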